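How much does the barrier of this step depend on the level of theory I pick?

Start with the drawing: `[CH2:2]=[N+:7]=[N-:8].CS[C:3]1=[CH:9]C(=O)C=CC1=O>>CS[C@@:3]12C(=O)C=CC(=O)[C@@H:9]1[N:8]=[N:7][CH2:2]2`. On the ring partner, C3 carries the methylthio group and stands next to a ring carbonyl. Its double-bond neighbour C9 carries one hydrogen and stands next to the other ring carbonyl. In the smaller molecule, C2 is a methylene end bonded to N7, which bears the formal positive charge, and N8 is the terminal nitrogen with the formal negative charge. Comparing the two sides of the drawing, C2-C3 forms, N8-C9 forms, C3-C9 drops to a single bond and C2-N7 drops to a single bond. At the saddle point the reacting atoms form a ring of five atoms. As drawn, from left to right, this step is a 1,3-dipolar cycloaddition of a diazo compound to an alkene.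

Before any energy, we need to settle where the structures come from. The saddle point and the minima on both sides were optimised at B3LYP-D3(BJ)/def2-SVP, and each other level is a single-point energy on those structures. That leaves three questions for you and me. How high is the barrier at each level? What is the energy of the whole step at each level? And how far does each barrier lie from the one at the level of the optimisation?

Unless something else is named, barriers are counted from the separated molecules and given in electronic energy, in the gas phase, at B3LYP-D3(BJ)/def2-SVP. The calculation starts us off with a barrier of 12.9 kcal/mol above the separated molecules, in electronic energy at B3LYP-D3(BJ)/def2-SVP in the gas phase. Next comes a barrier of 19.8 kcal/mol above the separated molecules, in electronic energy at B3LYP/6-31G(d)//B3LYP-D3(BJ)/def2-SVP in the gas phase. Two further levels share a functional and differ in basis set. The first of them yields a barrier of 15.1 kcal/mol above the separated molecules, in electronic energy at ωB97X-D/def2-SVP//B3LYP-D3(BJ)/def2-SVP in the gas phase. The second yields a barrier of 18.4 kcal/mol above the separated molecules, in electronic energy at ωB97X-D/def2-TZVP//B3LYP-D3(BJ)/def2-SVP in the gas phase.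

Now look at the far end of the path, the product against the two reactants. The level of the optimisation puts the step at a reaction energy of -22.0 kcal/mol between the separate, relaxed molecules of the two sides, in electronic energy at B3LYP-D3(BJ)/def2-SVP in the gas phase. Next stands a reaction energy of -17.2 kcal/mol between the separate, relaxed molecules of the two sides, in electronic energy at B3LYP/6-31G(d)//B3LYP-D3(BJ)/def2-SVP in the gas phase. The pair with the shared functional then yields a reaction energy of -29.3 kcal/mol between the separate, relaxed molecules of the two sides, in electronic energy at ωB97X-D/def2-SVP//B3LYP-D3(BJ)/def2-SVP in the gas phase, for its first basis set. Its second basis set brings a reaction energy of -24.5 kcal/mol between the separate, relaxed molecules of the two sides, in electronic energy at ωB97X-D/def2-TZVP//B3LYP-D3(BJ)/def2-SVP in the gas phase.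

That brings us back to your question, so let us set each barrier against the reference, taking the levels in the same order. For the first of them, with B3LYP-D3(BJ)/def2-SVP as the reference, B3LYP/6-31G(d)//B3LYP-D3(BJ)/def2-SVP gives a barrier, counted from the separated molecules, that is 6.9 kcal/mol higher, in electronic energy in the gas phase. For the first basis set of the pair, with B3LYP-D3(BJ)/def2-SVP as the reference, ωB97X-D/def2-SVP//B3LYP-D3(BJ)/def2-SVP gives a barrier, counted from the separated molecules, that is 2.2 kcal/mol higher, in electronic energy in the gas phase. For the second basis set of the pair, with B3LYP-D3(BJ)/def2-SVP as the reference, ωB97X-D/def2-TZVP//B3LYP-D3(BJ)/def2-SVP gives a barrier, counted from the separated molecules, that is 5.5 kcal/mol higher, in electronic energy in the gas phase.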